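`[CH2:5]=[NH+:7][CH2-:2].CC[CH:3]=[C:6](C)C`

Take the drawing in front of you and look at what stands on each reacting atom. The alkene has C3 and C6 at its double bond. What is on C3? One hydrogen and an ethyl group. And on C6? Two methyl groups, and no hydrogen at all. The other partner is a chain of three heavy atoms: C5, N7 and C2. C5 is a methylene end, double-bonded to N7. C2 is a methylene end too, singly bonded to N7, and it carries the formal negative charge. N7 stands in the middle, with one hydrogen and the formal positive charge.

Here is the step as drawn: `[CH2:5]=[NH+:7][CH2-:2].CC[CH:3]=[C:6](C)C>>CC[C@H:3]1[CH2:5][NH:7][CH2:2][C:6]1(C)C`

The step drawn here, read from left to right, is a 1,3-dipolar cycloaddition of an azomethine ylide to an alkene.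

Now read the two sides against each other. Two bonds form: C5-C3 and C2-C6. C3-C6 drops to a single bond. C5-N7 drops to a single bond as well. Which atoms does the product ring hold? C3, C5, N7, C2 and C6, five in all, with the ethyl group still on C3 and both methyl groups still on C6. The formal charges of the drawn partner are gone from the product. The path we follow here is the endo one.

Two matters stay open, and the path answers both: where the transition state lies, and how the two new bonds share out their change. Let us walk it from the reactant end.

You need the conventions before you read any energy. Unless something else is named, an energy here is an electronic energy at B3LYP-D3(BJ)/def2-SVP in the gas phase and a barrier is counted from the complex of the two partners. Also, the bond orders are of Wiberg's kind, in the IAO basis.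

Now watch the pairs C5 and C3, and C2 and C6, the atoms that the new bonds join. Once 26% of the stretch of the path in which the bonds change lies behind, the electronic energy at B3LYP-D3(BJ)/def2-SVP in the gas phase has come to 5.5 kcal/mol above the complex of the two partners; C5-C3 measures 2.58 Å (bond order 0.18), C2-C6 measures 2.55 Å (0.18).

Where does the transition state lie? The transition state is reached at 33% of the stretch of the path in which the bonds change.

How high does it stand? The calculation gives a 5.9 kcal/mol barrier in electronic energy above the complex of the two partners at B3LYP-D3(BJ)/def2-SVP in the gas phase. Beside it stands a 7.5 kcal/mol barrier in electronic energy above the complex of the two partners at ωB97M-V/def2-TZVP//B3LYP-D3(BJ)/def2-SVP in the gas phase.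

How far have the forming bonds come at that saddle point? The two forming bonds have made 24% of their change in bond order at the transition state, on average: by that measure (under 40% early, over 60% late) it is early; where it lies on the way, in per cent of the stretch, is another measure.

The path runs in one stage.

Do C5-C3 and C2-C6 change together or one after the other? Along the path C5-C3 and C2-C6 change together.

Turn once more to C5-C3 and C2-C6. Once 51% of the stretch of the path in which the bonds change lies behind, the electronic energy at B3LYP-D3(BJ)/def2-SVP in the gas phase has come to 1.9 kcal/mol above the complex of the two partners; C5-C3 measures 2.29 Å (bond order 0.49), C2-C6 measures 2.25 Å (0.47).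

At 51% of that stretch the path is not yet at its end: the energy there lies 61.2 kcal/mol above the minimum at the product end of the path. The step has a reaction energy that comes to -59.3 kcal/mol in electronic energy between the minima at the two ends of the path at B3LYP-D3(BJ)/def2-SVP in the gas phase. For steps of this kind the more reliable ωB97M-V/def2-TZVP puts the reaction energy about 9 kcal/mol lower than B3LYP-D3(BJ)/def2-SVP does, which would make it about -68 kcal/mol for this step.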